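Student: Can you walk me along this step, from the boron adduct at one end of the path to the other end?

Tutor: Gladly, and we will take it slowly. We begin at the reactant end, where every bond still stands as drawn, and here is the whole step: `COC[C:4](C)=[O+:3][BH-:8](C)C>>COC[C@H:4](C)[O:3][B:8](C)C`. Take the left side atom by atom. C4 carries a methyl group and a methoxymethyl group and is double-bonded to O3, which bears the formal positive charge. O3 is also bonded to B8, which bears the formal negative charge and holds H8 and two methyl groups. B8 and C4 are both neighbours of O3, so H8 has to pass between two atoms joined through the same oxygen. The step drawn here, read from left to right, is a hydride shift from boron to carbon in the Lewis adduct of a borane and a carbonyl compound.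

Now read across to the right side. H8-C4 forms, B8-H8 breaks, and C4-O3 drops to a single bond. B8-O3 is drawn as a single bond on both sides. On the right, C4 has four neighbours, B8 has three, and neither O3 nor B8 bears a formal charge. The methoxy oxygen keeps its two bonds as drawn.

We need two conventions to follow the atoms along the path. Unless something else is named, an energy here is an electronic energy at B3LYP-D3(BJ)/def2-SVP in the gas phase, and a barrier is counted from the minimum at the reactant end of the path. By bond order is meant the Wiberg bond order in the IAO basis, by charge the IAO charge. Keep your eye on H8 and on its two partners, B8 and C4. At 2% of the stretch of the path in which the bonds change the electronic energy at B3LYP-D3(BJ)/def2-SVP in the gas phase is 12.7 kcal/mol above the minimum at the reactant end of the path, with H8-C4 at 2.09 Å (bond order 0.04), B8-H8 at 1.24 Å (0.87).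

The next thing to ask about is the top of the climb. Where does the transition state lie? The transition state lies at 14% of the stretch of the path in which the bonds change. How high is the barrier? The calculation finds a barrier in electronic energy above the minimum at the reactant end of the path at B3LYP-D3(BJ)/def2-SVP in the gas phase that comes to 13.3 kcal/mol, beside a barrier in electronic energy above the minimum at the reactant end of the path at ωB97M-V/def2-TZVP//B3LYP-D3(BJ)/def2-SVP in the gas phase that comes to 12.1 kcal/mol. Is that transition state early or late? The two forming and breaking bonds have made 11% of their change in bond order at the transition state, on average: by that measure (under 40% early, over 60% late) it is early; where it lies on the way, in per cent of the stretch, is another measure. The path runs in one stage.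

Now go back to H8 and its partners, and take the two bonds H8-C4 and B8-H8 once more. At 49% of the stretch of the path in which the bonds change the electronic energy at B3LYP-D3(BJ)/def2-SVP in the gas phase is 0.5 kcal/mol above the minimum at the reactant end of the path, with H8-C4 at 1.30 Å (bond order 0.54), B8-H8 at 1.45 Å (0.33). The point at 49% of that stretch is not the path's end: its energy stands 41.2 kcal/mol above the minimum at the product end of the path. The step as a whole has a reaction energy of -40.7 kcal/mol in electronic energy between the minima at the two ends of the path at B3LYP-D3(BJ)/def2-SVP in the gas phase.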